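What did the forecaster think on seeing `C[N:9]=[N+:6]=[N-:7].CCOC(=O)[CH:8]=[C:2](C)C>>CCOC(=O)[C@@H:8]1[N:9](C)[N:6]=[N:7][C:2]1(C)C`? As drawn, from left to right, this step is a 1,3-dipolar cycloaddition of an azide to an alkene. Partner A is `C[N:9]=[N+:6]=[N-:7]`, which bears N6, N7 and N9, and partner B is `CCOC(=O)[CH:8]=[C:2](C)C`, which bears C2 and C8.

I read the labels before anything else. N7 ends the nitrogen chain and carries the formal negative charge. N9 carries a methyl group. C8 bears the ester group, and C2 bears two methyl groups. N9-C8 forms and N7-C2 forms, so a ring of five atoms closes. That ring holds N9, N6, N7, C2 and C8.

Now I follow the forecaster's reasoning. The forecaster mistook N7 for the nucleophilic end of the chain, which in an azide is the substituted nitrogen, here N9. The forecaster reasoned that C2 should be the electron-poor end of the double bond. It concluded that N7-C2 should be the more advanced of the two new bonds. The forecaster thought that the two methyl groups on C2 would get in the way of N7. It expected N7-C2 to stay somewhat stretched for that reason. It expected N9-C8 to trail at a longer distance. The forecaster reasoned that two molecules joining would give up freedom of motion. It argued that the methyl groups would add further cost. The forecaster inferred a figure for the free-energy barrier from those two costs. The forecaster pictured both forming bonds as stretched and the carbons as already pyramidal. It concluded that the transition state would be central.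

Now the calculation, one question at a time. I start with the saddle point itself, which has a single imaginary frequency of 401i cm-1. I want its geometry next. The optimised structure has N7-C2 measuring 2.05 Å at the transition state. The forecast of 2.15 Å for N7-C2 turned out 0.10 Å too long, which counts as a hit. I turn to the other forming bond, and the saddle point holds N9-C8 measuring 2.16 Å. The forecast of 2.40 Å for N9-C8 turned out 0.24 Å too long. In the finished ring the calculation has N7-C2 measuring 1.49 Å at the product end of the path and N9-C8 measuring 1.45 Å.

Next I ask how far the bonds have come. The charges are IAO charges and the bond orders are of Wiberg's kind, in the IAO basis, at B3LYP-D3(BJ)/def2-SVP. The saddle point carries N7-C2 with a bond order of 0.40 at the transition state and N9-C8 with a bond order of 0.33. In the two reacting molecules themselves I find C8-C2 with a bond order of 1.40, N9-N6 with a bond order of 1.43 and N6-N7 with a bond order of 2.06. N7-C2 has covered 42% of the way to its product bond order. N9-C8 has covered 33% of the way to its product bond order. On average the two forming bonds stand at 38% of their change in bond order. The same structure has a synchronicity of 0.89 at the transition state. The blind forecast that the transition state would be central does not hold: the saddle point is early. Along the path the bonds change in one stage.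

Now the energy. Unless something else is named, an energy here is a free energy (low modes after Grimme, 1 M) at ωB97M-V/def2-TZVP on geometries from B3LYP-D3(BJ)/def2-SVP in the gas phase and a barrier is counted from the separated molecules. I begin with the frontier orbitals of the two partners. The gap from the HOMO of partner B to the LUMO of partner A at B3LYP-D3(BJ)/def2-SVP, 6.4 eV, is larger than the gap from the HOMO of partner A to the LUMO of partner B at B3LYP-D3(BJ)/def2-SVP, 5.9 eV. I move on to the cost of reaching the saddle point, in electronic energy. The 24.3 kcal/mol of electronic energy to distort partner A, the 10.6 kcal/mol of electronic energy to distort partner B and the electronic interaction energy of -20.5 kcal/mol between them add up to the barrier of 14.4 kcal/mol in electronic energy above the separated molecules at B3LYP-D3(BJ)/def2-SVP in the gas phase. I settle the ends of the step in free energy. The calculation places the product at a reaction energy of -14.3 kcal/mol at ωB97M-V/def2-TZVP//B3LYP-D3(BJ)/def2-SVP in the gas phase, in free energy (low modes after Grimme, 1 M), between the separate, relaxed molecules of the two sides. One number remains, the climb in free energy, and for it I have a barrier of 33.1 kcal/mol at ωB97M-V/def2-TZVP//B3LYP-D3(BJ)/def2-SVP in the gas phase, in free energy (low modes after Grimme, 1 M), above the separated molecules. The blind forecast of 33.0 kcal/mol for the barrier in free energy (low modes after Grimme, 1 M) above the separated molecules at ωB97M-V/def2-TZVP//B3LYP-D3(BJ)/def2-SVP in the gas phase turned out 0.1 kcal/mol too low, which counts as a hit.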